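Bonds to make in `c1ccc([C:3]#[N+:7][S-:4])cc1.CO/[CH:8]=[CH:2]\C>>CO[C@@H:8]1[C:3](c2ccccc2)=[N:7][S:4][C@@H:2]1C`: C3-C8 and S4-C2, both new. No bond breaks outright as drawn. C8-C2 drops to a single bond, and C3-N7 is drawn triple on the left and double on the right. On the first partner, C3 carries the phenyl ring and N7 stands between C3 and S4, with the formal plus on N7 and the formal minus on S4. On the second, C8 bears the methoxy group and C2 the methyl group. On the right, C8, C3, N7, S4 and C2 make up a five-membered ring, with the phenyl ring on C3.

As drawn, from left to right, this step is a 1,3-dipolar cycloaddition of a nitrile sulfide to an alkene.

Note to self: the saddle point and the minima on both sides were optimised at B3LYP-D3(BJ)/def2-SVP, and every other level here is a single point on those structures. Open questions: how high is the saddle point above the two separated molecules? How far does that number differ from one level to the next? And what does the reaction energy read across the same levels?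

Unless the sentence names something else, read every energy as electronic energy at B3LYP-D3(BJ)/def2-SVP in the gas phase and every barrier as measured from the separated molecules.

Shifts before barriers. The first single point differs from the geometry's own level by the correction term alone: at B3LYP-D3(BJ)/def2-SVP, in electronic energy, the D3(BJ) dispersion term lowers the barrier, counted from the separated molecules, by 10.7 kcal/mol. The second single point has a new functional and a new basis set, and from B3LYP-D3(BJ)/def2-SVP to ωB97M-V/def2-TZVP//B3LYP-D3(BJ)/def2-SVP the barrier, counted from the separated molecules, rises by 3.8 kcal/mol; both barriers are in electronic energy in the gas phase.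

Now the heights themselves, in the same order. Level after level on the same structures (the saddle point and the minima on both sides, from B3LYP-D3(BJ)/def2-SVP), the barrier in electronic energy above the separated molecules in the gas phase reads 10.2 kcal/mol at B3LYP-D3(BJ)/def2-SVP, 20.9 kcal/mol at B3LYP/def2-SVP and 14.0 kcal/mol at ωB97M-V/def2-TZVP.

Last question: the whole step, from the two molecules to the ring. Here the calculation has a reaction energy of -39.4 kcal/mol between the separate, relaxed molecules of the two sides, in electronic energy at B3LYP-D3(BJ)/def2-SVP in the gas phase. Next comes a reaction energy of -29.0 kcal/mol between the separate, relaxed molecules of the two sides, in electronic energy at B3LYP/def2-SVP//B3LYP-D3(BJ)/def2-SVP in the gas phase. The closing entry is a reaction energy of -47.5 kcal/mol between the separate, relaxed molecules of the two sides, in electronic energy at ωB97M-V/def2-TZVP//B3LYP-D3(BJ)/def2-SVP in the gas phase.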